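Which bonds have to break, and which have to gain order, in `O=C[C:8]1=[CH:6][CH2:5][O:4][S@@:3](=O)[CH2:9]1>>O=C[C:8]([CH:6]=[CH2:5])=[CH2:9].O=[S:3]=[O:4]`?

The step drawn here, read from left to right, is a retro-hetero-Diels-Alder loss of sulfur dioxide from a sultine to a diene.

What stands on the left? One molecule, a six-membered ring of C8, C6, C5, O4, S3 and C9. C8 carries a formyl group, C6 one hydrogen, and C5 and C9 two hydrogens each. S3 is a stereocentre and carries a doubly bonded oxygen beside O4 and C9.

What stands on the right? Two molecules: the diene `C=CC(=C)C=O` and sulfur dioxide `O=[S:3]=[O:4]`, made of S3, O4 and the doubly bonded oxygen.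

Which bonds are gone? C9-S3 breaks and C5-O4 breaks. No atom takes a new partner.

Which bonds are new? C9-C8 rises to a double bond, and C6-C5 rises to a double bond, while C8-C6 drops to a single bond. At the sulfur, O4-S3 rises to a double bond.

One set of geometries, optimised at B3LYP-D3(BJ)/def2-SVP, serves both levels; the energies are electronic, in the gas phase; a reaction energy is the difference between the separate, relaxed molecules of the two sides. At B3LYP-D3(BJ)/def2-SVP this step's reaction energy is 18.6 kcal/mol; at B3LYP-D3(BJ)/def2-TZVP it is 8.7 kcal/mol, a shift of -9.9 kcal/mol. Over 326 counted steps of this class, the median shift is -10.8 kcal/mol and eight of ten fall between -11.6 kcal/mol and -10.1 kcal/mol; among those counted, this step lies over that span. On a further step of the class, the estimate of the reaction energy at B3LYP-D3(BJ)/def2-TZVP is the value at B3LYP-D3(BJ)/def2-SVP less 10.8 kcal/mol, allowing 0.8 kcal/mol, as far as that span reaches from the median; what the margin covers is the shift's spread among the counted steps, not the error of either level. For this step the rule yields 18.6 kcal/mol less 10.8 kcal/mol, that is 7.8 kcal/mol; the calculation at B3LYP-D3(BJ)/def2-TZVP has 8.7 kcal/mol, 0.9 kcal/mol away, outside the margin.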